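In the reaction `COC(OC)/[C:6]([CH3:7])=[CH:4]/[C:5](C)=[O:8]>>COC(OC)[C:6](=[CH2:7])/[CH:4]=[C:5](/C)[OH:8]`, C6 carries two substituents: the methyl carbon C7 and a carbon bearing two methoxy groups. C6 is doubly bonded to C4, which holds one hydrogen and links to C5. C5 bears a second methyl group and the carbonyl oxygen O8. The atoms C7, C6, C4, C5 and O8 make up an unbroken chain from a methyl group to the carbonyl oxygen, and H7 stands on C7 at one end of that chain on the left of the arrow and on O8 at the other end on the right. The carbon with the two methoxy groups keeps its bonds as drawn.

As drawn, from left to right, this step is a [1,5] sigmatropic shift of hydrogen from a methyl group, cis to the carbonyl group, to the oxygen of an enone or enal, giving a dienol.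

Comparing the two sides, H7-O8 forms and H7-C7 breaks. Within the chain, C7-C6 rises to a double bond, C6-C4 drops to a single bond, C4-C5 rises to a double bond and C5-O8 drops to a single bond. The saddle point of this step and the minima on both sides were optimised at B3LYP-D3(BJ)/def2-SVP, and every other level here is a single point on those geometries. How high does the barrier stand at each level? What separates reactant and product in energy? By how much does each barrier differ from the value at the level of the geometries?

Unless something else is named, an energy here is an electronic energy at B3LYP-D3(BJ)/def2-SVP in the gas phase and a barrier is counted from the reactant at its lowest located minimum. For the barrier, on the geometries optimised at B3LYP-D3(BJ)/def2-SVP, the saddle point's and those of the minima on both sides, the barrier in electronic energy above the reactant at its lowest located minimum in the gas phase comes to 27.7 kcal/mol at B3LYP-D3(BJ)/def2-SVP, 28.4 kcal/mol at B3LYP-D3(BJ)/def2-TZVP, 30.0 kcal/mol at M06-2X/6-311+G(d,p), 29.7 kcal/mol at M06-2X/def2-TZVP and 30.6 kcal/mol at ωB97X-D/6-311+G(d,p).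

Now the reaction energies. The level of the geometries yields a reaction energy of 5.2 kcal/mol at B3LYP-D3(BJ)/def2-SVP in the gas phase, in electronic energy, between the reactant and the product, each at its lowest located minimum. The next single point returns a reaction energy of 5.0 kcal/mol at B3LYP-D3(BJ)/def2-TZVP//B3LYP-D3(BJ)/def2-SVP in the gas phase, in electronic energy, between the reactant and the product, each at its lowest located minimum. The calculation continues with a reaction energy of 4.9 kcal/mol at M06-2X/6-311+G(d,p)//B3LYP-D3(BJ)/def2-SVP in the gas phase, in electronic energy, between the reactant and the product, each at its lowest located minimum. After that comes a reaction energy of 4.8 kcal/mol at M06-2X/def2-TZVP//B3LYP-D3(BJ)/def2-SVP in the gas phase, in electronic energy, between the reactant and the product, each at its lowest located minimum. The last single point arrives at a reaction energy of 6.8 kcal/mol at ωB97X-D/6-311+G(d,p)//B3LYP-D3(BJ)/def2-SVP in the gas phase, in electronic energy, between the reactant and the product, each at its lowest located minimum.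

The barriers can now be set, one level at a time, against the level of the geometries. With B3LYP-D3(BJ)/def2-SVP as the reference, B3LYP-D3(BJ)/def2-TZVP//B3LYP-D3(BJ)/def2-SVP moves the barrier, counted from the reactant at its lowest located minimum, by no more than 0.7 kcal/mol, in electronic energy in the gas phase: the two values count as about the same. Next, with B3LYP-D3(BJ)/def2-SVP as the reference, M06-2X/6-311+G(d,p)//B3LYP-D3(BJ)/def2-SVP gives a barrier, counted from the reactant at its lowest located minimum, that is 2.3 kcal/mol higher, in electronic energy in the gas phase. In the same way, with B3LYP-D3(BJ)/def2-SVP as the reference, M06-2X/def2-TZVP//B3LYP-D3(BJ)/def2-SVP gives a barrier, counted from the reactant at its lowest located minimum, that is 2.0 kcal/mol higher, in electronic energy in the gas phase. Finally, with B3LYP-D3(BJ)/def2-SVP as the reference, ωB97X-D/6-311+G(d,p)//B3LYP-D3(BJ)/def2-SVP gives a barrier, counted from the reactant at its lowest located minimum, that is 2.9 kcal/mol higher, in electronic energy in the gas phase.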